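`COC(=O)[N-:5][N+:9](C)=[CH2:1].CO[CH:6]=[CH2:4]`

The first thing the forecaster thought on seeing the two structures is that the ester group on N5 should pull electron density out of the anionic nitrogen. It reasoned that the dipole as a whole would then act through its accepting orbital, and that this orbital would weigh heaviest on the methylene carbon C1. For the other molecule, the forecaster argued that the oxygen lone pair should push the donor weight onto the terminal carbon C4. The forecaster pictured C6 as the carbon that would take on positive character next to its methoxy oxygen. From this the forecaster inferred that the carbon-carbon contact would be the tighter of the two at the saddle point. It reasoned that the nitrogen-carbon contact should still be long. The forecaster judged the pairing of the two molecules to be good, and it expected a barrier that would be easy to cross. With such a barrier it expected an early transition state.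

Now let us put the drawing on the board ourselves and go through it slowly. The whole change is `COC(=O)[N-:5][N+:9](C)=[CH2:1].CO[CH:6]=[CH2:4]>>COC(=O)[N:5]1[N:9](C)[CH2:1][CH2:4][C@@H:6]1OC`. To fix our names: partner A is `[CH2:1]=[N+:9](C)[N-:5]C(=O)OC`, which bears C1, N5 and N9, and partner B is `[CH2:4]=[CH:6]OC`, which bears C4 and C6. In the product we count a ring of five atoms, two nitrogens and three carbons, with the methoxy group on the carbon next to the ester-bearing nitrogen. Two bonds form, C1-C4 and N5-C6. The double bond drawn between C1 and N9 drops to a single bond, and C4-C6 drops to a single bond as well. The approach we look at is the endo one.

We begin with geometry at the saddle point. On the carbon side the optimised structure has C1-C4 measuring 2.24 Å at the transition state, against C1-C4 measuring 1.54 Å at the product end of the path. The blind forecast of 2.15 Å for C1-C4 at the transition state was 0.09 Å too short, which counts as a hit. On the nitrogen side we find N5-C6 measuring 2.46 Å, and the finished ring has N5-C6 measuring 1.47 Å at the product end of the path. For this second contact, the blind forecast of 2.60 Å for N5-C6 at the transition state was 0.14 Å too long, which counts as a hit.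

Lengths are one way of asking how far the bonds have come; bond orders are another. A word on conventions before we use them: the bond orders are of Wiberg's kind, in the IAO basis and the charges are IAO charges, at B3LYP-D3(BJ)/def2-SVP. The two new contacts show a bond order of 0.34 for C1-C4 at the transition state and a bond order of 0.18 for N5-C6. The two bonds that were drawn double show a bond order of 1.42 for C1-N9 and a bond order of 1.54 for C4-C6. Put as progress, on average the two forming bonds stand at 26% of their change in bond order. As to where on the path the saddle point lies, the blind forecast that the transition state would be early holds: the transition state is early.

We can also ask where the electrons go between the two molecules: partner B has given up 0.09 e of charge at the transition state.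

That leaves the energies, and here too we need our convention: unless something else is named, an energy here is an electronic energy at B3LYP-D3(BJ)/def2-TZVP on geometries from B3LYP-D3(BJ)/def2-SVP in the gas phase, and a barrier is counted from the separated molecules. Bending the molecules into shape has a price, and the electronic distortion energy of partner A at B3LYP-D3(BJ)/def2-SVP in the gas phase, 14.8 kcal/mol, is larger than that of partner B, 7.4 kcal/mol. Against that stands an electronic interaction energy of -22.6 kcal/mol between the two distorted partners at the transition state at B3LYP-D3(BJ)/def2-SVP in the gas phase. On the product side the calculation gives a reaction energy in electronic energy between the separate, relaxed molecules of the two sides at B3LYP-D3(BJ)/def2-TZVP//B3LYP-D3(BJ)/def2-SVP in the gas phase that comes to -43.1 kcal/mol. For the climb itself we arrive at a barrier in electronic energy above the separated molecules at B3LYP-D3(BJ)/def2-TZVP//B3LYP-D3(BJ)/def2-SVP in the gas phase that comes to 4.2 kcal/mol. The blind forecast of 11.0 kcal/mol for the barrier in electronic energy above the separated molecules at B3LYP-D3(BJ)/def2-TZVP//B3LYP-D3(BJ)/def2-SVP in the gas phase was 6.8 kcal/mol too high. On the same geometries the more reliable ωB97M-V/def2-TZVP gives this step a reaction energy of -54.4 kcal/mol.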